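Take the bonds that have to be made and broken, atom label by atom label, in this reaction: `C[S@@:1](=[O:6])[CH2:2][CH2:4]c1ccccc1F>>C[S:1][OH:6].Fc1ccccc1[CH:4]=[CH2:2]`. As drawn, from left to right, this step is a sulfoxide syn elimination. What has to be made? The H4-O6 bond forms. What has to be broken? The H4-C4 bond breaks, and the C2-S1 bond breaks.

Now look at what carries those atoms in the reactant, `C[S@@:1](=[O:6])[CH2:2][CH2:4]c1ccccc1F`. A methyl group stands on S1, and S1 is drawn with a double bond to O6 and a single bond to C2. The drawing marks a defined configuration at S1. C2 is a methylene carbon that links S1 to C4. C4 bears two hydrogens, one of them named H4, and a benzene ring. That ring carries a fluorine on the carbon next to the one bonded to C4. The methyl group, the ring and the fluorine bear none of the bonds that change.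

Which atoms are left short of a partner? C4 has lost H4 and C2 has lost S1, and these two carbons are bonded to each other: C4-C2 rises to a double bond. How many molecules leave this step? Two. The only link between S1 and the carbon chain is C2-S1.

The products are `C[S:1][OH:6]` and `[CH2:2]=[CH:4]c1ccccc1F`. In the sulfur product, S1 keeps its methyl group and O6, drawn now with a single bond, and O6 bears the former H4; the drawing marks no configuration at S1 any more. In the alkene, C4 bears the ring and one hydrogen, and C2 bears two hydrogens.

Counted from the reactant at its lowest located minimum; in this class one molecule passes through the saddle point; all at B3LYP-D3(BJ)/def2-SVP, geometries and harmonic frequencies too, as an ideal gas at 298.15 K and 1 atm. The Gibbs free energy of activation is the electronic barrier plus the changes in zero-point energy and thermal enthalpy, plus the entropy term, which is minus the temperature times the change in entropy. This reaction's barrier: 24.5 kcal/mol in electronic energy, 19.9 kcal/mol in free energy; the correction is -4.6 kcal/mol. One molecule keeps its translation and nearly all its rotation: the entropy term alone comes to -0.5 kcal/mol. 66 reactions counted for the class: a median correction of -4.0 kcal/mol, four in five between -4.8 kcal/mol and -3.1 kcal/mol; here it lies inside that range. For a further reaction of the class: its electronic barrier less 4.0 kcal/mol, margin 0.9 kcal/mol: enough in at least four of five counted reactions. For this reaction the median correction gives 20.5 kcal/mol, the computed barrier 19.9 kcal/mol: a gap of 0.6 kcal/mol, inside the margin. On the same geometries the more reliable ωB97M-V/def2-TZVP gives this step an electronic barrier of 35.1 kcal/mol.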